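Student: If someone looks only at the drawn structures of this hydrogen shift, how close can they come to the barrier and to the shape of the transition state?

Tutor: Let us begin with what the forecaster had in hand. It saw the reactant `C/C(CO)=[N:7]/[OH:9]` and the product `C[C+](CO)[NH:7][O-:9]`. It was told which bonds change, and it knew the method and the medium. It saw no energy, no length and no bond order from the calculation.

The structures themselves say this. H9 sits on O9, and O9 is bonded directly to N7. In the product the former H9 sits on N7, while O9 carries a formal negative charge and the neighbouring carbon a formal positive one. O9-H9 breaks and N7-H9 forms. No second molecule takes part. The methyl group and the hydroxymethyl group stand on the carbon next to N7.

From there the forecaster reasoned that the hydrogen would have to bridge two atoms that are themselves bonded to each other. It expected such a tight three-centre passage to be costly, since the hydrogen would have to bend away from the line of either bond. The forecaster thought that the lone pair on N7 would point badly for receiving the hydrogen. The forecaster judged that the two groups on the carbon would change the cost very little. The forecaster assumed a product above the reactant in energy, and it thought that this would push the transition state somewhat toward the product side. Even so, it expected the two partial bonds to the hydrogen to be equal in length, each stretched beyond a normal bond, and it guessed a central transition state.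

Now to the calculation, starting with the geometry. In the reactant the optimised structure has O9-H9 at 0.97 Å at the reactant end of the path. At the saddle point the same bond appears as O9-H9 at 1.28 Å at the transition state. The forecast of 1.27 Å for O9-H9 is 0.01 Å shorter than the calculated value and counts as a hit. The other bond to the hydrogen appears there as N7-H9 at 1.13 Å, and the path ends with N7-H9 at 1.04 Å at the product end of the path. On this distance, the blind forecast of 1.27 Å for N7-H9 at the transition state is 0.14 Å longer than the calculated value and counts as a hit.

Next comes the height of the passage. A word on conventions: what follows is electronic energy at M06-2X/def2-TZVP on geometries from B3LYP-D3(BJ)/def2-SVP in the gas phase wherever nothing else is named, with each barrier counted from the minimum at the reactant end of the path. The climb comes out as a barrier of 54.7 kcal/mol in electronic energy above the minimum at the reactant end of the path at M06-2X/def2-TZVP//B3LYP-D3(BJ)/def2-SVP in the gas phase. The blind forecast of 58.0 kcal/mol for the barrier in electronic energy above the minimum at the reactant end of the path at M06-2X/def2-TZVP//B3LYP-D3(BJ)/def2-SVP in the gas phase lies 3.3 kcal/mol over the calculated value. The far end of the path gives a reaction energy of 9.3 kcal/mol in electronic energy between the minima at the two ends of the path at M06-2X/def2-TZVP//B3LYP-D3(BJ)/def2-SVP in the gas phase.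

What remains is how far the bonds have come at the top. For that, by bond order is meant the Wiberg bond order in the IAO basis, by charge the IAO charge, at B3LYP-D3(BJ)/def2-SVP. The saddle point carries an N7-H9 bond order of 0.54 at the transition state and an O9-H9 bond order of 0.28. In terms of progress, N7-H9 has covered 63% of the way to its product bond order, and O9-H9 has covered 71% of the way to its product bond order. Over both bonds, the two forming and breaking bonds have made 67% of their change in bond order on average. As for where the saddle point lies on the path, the blind forecast that the transition state would be central does not hold: this is a late transition state.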